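Bonds to make and break, read off `Clc1ccc([N+:8]([CH-:9][CH:3]=[CH2:1])=[CH2:6])cc1>>Clc1ccc([N:8]2[CH:9]=[CH:3][CH2:1][CH2:6]2)cc1`: C6-C1 forms, N8-C6 drops to a single bond, C3-C1 drops to a single bond, and C9-C3 rises to a double bond. The step drawn here, read from left to right, is a 1,5-electrocyclisation of a C-vinyl azomethine ylide.

The reactant is one neutral molecule with two formal charges: plus on N8, minus on C9. Its reacting atoms make a chain of five, in the order C6, N8, C9, C3, C1. C6 is a methylene end, doubly bonded to N8. C9 bears one hydrogen and joins N8 to C3. C3 also bears one hydrogen and is doubly bonded to C1, the other methylene end. N8 has three carbons on it: C6, C9 and the ipso carbon of a para-chlorophenyl ring. That aryl group is the one substituent on the chain; every other position on the five atoms is taken by hydrogen. The chlorine and the bonds of the benzene ring are outside the list of changes. C6 and C1 stand at the two ends of the chain, so these are the atoms that have to meet. Each carries two hydrogens, and every hydrogen stays on its carbon through the step.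

The product is a neutral five-membered ring of N8, C9, C3, C1 and C6 with no formal charge on any atom. New in it are the C6-C1 bond and the C9-C3 double bond, and N8 now bears three single bonds, one of them to the aryl group.

Electronic energies in the gas phase, barriers from the reactant at its lowest located minimum; both levels on geometries from B3LYP-D3(BJ)/def2-SVP. This step's barrier is 9.9 kcal/mol at B3LYP/def2-SVP and 8.9 kcal/mol at B3LYP-D3(BJ)/def2-SVP: it moves by -1.0 kcal/mol. The class's own record, 93 steps computed alike: a median move of -0.5 kcal/mol, eight of ten from -1.0 kcal/mol to +0.1 kcal/mol: this step lies at the lower edge of that span. A small median move, -0.5 kcal/mol: what counts on a next step of this class computed alike is the allowance, 0.6 kcal/mol around the barrier at B3LYP/def2-SVP with the median added: it held in eight of ten or more of these steps. On this step itself 9.9 kcal/mol with the median added gives 9.4 kcal/mol, 0.5 kcal/mol from the 8.9 kcal/mol at B3LYP-D3(BJ)/def2-SVP: within that allowance; taken as it is, the barrier at B3LYP/def2-SVP misses that at B3LYP-D3(BJ)/def2-SVP by 1.0 kcal/mol; this step is one of the 93 steps counted.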